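What becomes of a barrier on the way from electronic energy to free energy, and what do two reactions that share no molecule show when they are set side by side?

Let us start from the two reactions as drawn, `C=C(/[C:1](N)=[CH:6]\O)[NH:9]C>>C=C1[C-:1](N)[C@H:6](O)[N@@H+:9]1C` and `C[C@@H:2]([C:4]#N)[C@@H:3](N)[NH:8]N>>C/[CH:2]=[CH:3]/N.N#[C:4][NH:8]N`. Each begins from a single molecule, and neither molecule turns up in the other reaction.

Take the first reaction and read its starting molecule, `C=C(/[C:1](N)=[CH:6]\O)[NH:9]C`, from left to right. A terminal methylene group is double-bonded to a carbon that carries no label. That carbon holds two other substituents: a methylamino group, whose nitrogen is N9, and the carbon C1. C1 bears an amino group and is double-bonded to C6. C6 bears a hydroxyl group and a hydrogen. The molecule is an open chain with two carbon-carbon double bonds next to each other, and three groups hang on it: the methylamino group, the amino group and the hydroxyl group. What changes? N9-C6 forms. C1-C6 drops to a single bond. N9 and C6 were already linked through the unlabelled carbon and C1, and now a ring is there. In the product, `C=C1[C-:1](N)[C@H:6](O)[N@@H+:9]1C`, that ring has four members: the unlabelled carbon, C1, C6 and N9. The methylene group stays double-bonded to its carbon and now stands outside the ring. N9 has four bonds, to its methyl group, to its hydrogen, to C6 and to the unlabelled carbon, and it is drawn with a positive formal charge. C1 has three bonds and is drawn with a negative formal charge. C6 and N9 are drawn as stereocentres. No atom has left, and the amino and hydroxyl groups sit on the same carbons as at the start. How high is the barrier to this ring closure, and from where is it counted?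

Each barrier is counted from the minimum at the reactant end of the path; all stand at ωB97M-V/def2-TZVP on geometries from B3LYP-D3(BJ)/def2-SVP in the gas phase. Zero-point and thermal terms come from the frequencies at B3LYP-D3(BJ)/def2-SVP, at 298.15 K. From electronic energy to free energy, the first reaction's barrier in kcal/mol reads 63.6, 60.7 (zero-point energy added), 60.9 (enthalpy), 60.4 (free energy, harmonic, 1 atm), 60.5 (free energy, low modes after Grimme, 1 M).

Now the second reaction. Its starting molecule, `C[C@@H:2]([C:4]#N)[C@@H:3](N)[NH:8]N`, is a saturated chain. C2 bears a methyl group, a hydrogen and a cyano group, and the carbon of that cyano group is C4. C2 is single-bonded to C3. C3 bears an amino group, a hydrogen and a hydrazino group, which is attached through N8. What changes here? N8-C4 forms. C2-C4 breaks. C3-N8 breaks. C3-C2 rises to a double bond. The cyano group passes from carbon to nitrogen, and the nitrogen that receives it lets go of its own carbon. At the transition state the reacting atoms form a ring of four atoms: C2, C3, N8 and C4. At the end there are two molecules. In `C/[CH:2]=[CH:3]/N` a carbon-carbon double bond carries the methyl group at one end and the amino group at the other. In `N#[C:4][NH:8]N` the hydrazine unit holds the cyano group on N8. Both are drawn without formal charges and without a ring. What does this exchange cost in each of the five kinds of energy?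

For the second reaction, in kcal/mol: 67.5 in electronic energy, 65.4 with zero-point energy, 65.2 as an enthalpy, 65.6 as a free energy (harmonic, 1 atm), 65.5 as a free energy (low modes after Grimme, 1 M).

Set the two side by side: the second reaction's one reactant molecule ends as two molecules, the first reaction's stays one; in neither is a hydrogen among the atoms whose bonds form or break. The drawings show other things as well. Both reactions make a new bond from a nitrogen to a carbon. In the first reaction one bond forms and none breaks, and a four-membered ring with two formal charges is there at the end. In the second reaction one bond forms and two break, and the products are open chains drawn neutral. One reaction gives up a drawn carbon-carbon double bond; the other ends with a new one. What does zero-point energy do to each barrier?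

In the calculation, zero-point energy shifts the first reaction's barrier by -2.9 kcal/mol and the second reaction's by -2.1 kcal/mol; 0.8 kcal/mol lies between the two steps, and the lower one is the first reaction's. And the step from enthalpy to free energy? Here going from enthalpy to free energy (harmonic, 1 atm) moves the first reaction's barrier by -0.5 kcal/mol and the second's by +0.4 kcal/mol: about the same step in both. How does each zero-point step stand among computed reactions of its own kind? Among its like, the first reaction's zero-point step, -2.9 kcal/mol, lies between the first and the last tenth of the 5,363 computed reactions in which one molecule stays one: median -2.2 kcal/mol, first and last tenth -3.9 kcal/mol and -0.9 kcal/mol. In turn, -2.1 kcal/mol is the second reaction's zero-point step; the 1,588 computed reactions in which one molecule ends as more have a median of -4.2 kcal/mol, with the first tenth at -6.1 kcal/mol and the last at -2.3 kcal/mol: it lies above the last. What happens where the standard state moves?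

Moving the standard state from 1 atm to 1 M leaves both free-energy barriers as they are: in each reaction one species goes in and one saddle point comes out. Which barrier is the higher, and what is the gap in each kind of energy? By the computed numbers, the second reaction's barrier is the higher in both: by 3.9 kcal/mol in electronic energy and by 5.0 kcal/mol in free energy (low modes after Grimme, 1 M), a gap wider by 1.1 kcal/mol. Does this pair go with the run of such pairs in its zero-point steps? Against the run of pairs of this kind, of which 66 in 100 show it, the reaction whose molecule ends as more does not have the lower zero-point step.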